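Two bonds have to be made in `O=[C:2]=[CH:4]Br.O=[N+]([O-])c1cccc([CH:7]=[O:3])c1>>O=[N+]([O-])c1cccc([C@@H:7]2[C@H:4](Br)[C:2](=O)[O:3]2)c1`: C4-C7 and C2-O3. Two bonds already present remain, and each changes as drawn: C4-C2 drops to a single bond, and C7-O3 drops to a single bond.

Take the partners one at a time. On the left stands `O=[C:2]=[CH:4]Br`, in which C2 lies between its own oxygen and C4, with a double bond to each. C4 bears the bromine and one hydrogen. Beside it stands `[O:3]=[CH:7]c1cccc([N+](=O)[O-])c1`, a benzene ring that carries a nitro group and, in the meta position to it, an aldehyde group. C7 is the aldehyde carbon, bonded to the ring and to one hydrogen, and O3 is the aldehyde oxygen.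

The product `O=[C:2]1[O:3][C@H:7](c2cccc([N+](=O)[O-])c2)[C@@H:4]1Br` holds a four-membered ring. Going round it, C7 is joined to C4, C4 to C2, C2 to O3, and O3 back to C7. Each of these four atoms gains one new neighbour: C4 gains C7, C7 gains C4, C2 gains O3, and O3 gains C2. C2 keeps its other oxygen as a carbonyl group, C4 keeps the bromine, and C7 keeps the nitrophenyl ring. C4 and C7 are both stereocentres as drawn.

The step drawn here, read from left to right, is a [2+2] cycloaddition of a ketene with a carbonyl compound to a beta-lactone.

Two conventions hold for all that comes next. Unless something else is named, an energy here is an electronic energy at B3LYP-D3(BJ)/def2-SVP in the gas phase, and a barrier is counted from the complex of the two partners. By bond order is meant the Wiberg bond order in the IAO basis, by charge the IAO charge.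

Where does the transition state lie? The transition state lies at 23% of the stretch of the path in which the bonds change. Judged by how far the bond changes have come, the transition state is early. Along the path the bonds change in one stage.

How high is the barrier on this path? The calculation finds a 21.2 kcal/mol barrier in electronic energy above the complex of the two partners at B3LYP-D3(BJ)/def2-SVP in the gas phase. Beside it stands a 25.0 kcal/mol barrier in electronic energy above the complex of the two partners at ωB97M-V/def2-TZVP//B3LYP-D3(BJ)/def2-SVP in the gas phase.

How long are C4-C7 and C2-O3 along the path, and what bond orders do they carry? 26% into the stretch of the path in which the bonds change, the electronic energy at B3LYP-D3(BJ)/def2-SVP in the gas phase stands at 21.0 kcal/mol above the complex of the two partners; C4-C7 is 2.41 Å long (bond order 0.26), C2-O3 is 1.67 Å long (0.55).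

What do the same two bonds, C4-C7 and C2-O3, look like at a second point? 75% into the stretch of the path in which the bonds change, the electronic energy at B3LYP-D3(BJ)/def2-SVP in the gas phase stands at 1.6 kcal/mol above the complex of the two partners; C4-C7 is 1.69 Å long (bond order 0.87), C2-O3 is 1.40 Å long (0.94). The point at 75% of that stretch is not the path's end: its energy stands 26.7 kcal/mol above the minimum at the product end of the path. For the step as a whole, the calculation has a -25.1 kcal/mol reaction energy in electronic energy between the minima at the two ends of the path at B3LYP-D3(BJ)/def2-SVP in the gas phase.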